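Start with the groups at the reacting atoms: a methoxy group sits on one carbon of the triple bond, a hydrogen sits on the other, and the carbon next to the central ketene carbon carries an isopropyl group and an acetyl group, as the reaction shows: `CC(C)[C:2]([C:9](C)=[O:7])=[C:1]=[O:3].CO[C:5]#[CH:6]>>CO[c:5]1[c:1](=[O:3])[c:2](C(C)C)[c:9](C)[o:7][cH:6]1`.

As drawn, from left to right, this step is a [4+2] cycloaddition of an alpha-oxoketene with an alkyne to a 4H-pyran-4-one.

The left side holds two molecules. The first, `CC(C)[C:2]([C:9](C)=[O:7])=[C:1]=[O:3]`, is the ketene: C1 is its central carbon, double-bonded to O3 on one side and to C2 on the other. C2 bears the isopropyl group and the acetyl group, whose carbonyl carbon is C9 and whose oxygen is O7. The second, `CO[C:5]#[CH:6]`, is a terminal alkyne, with the methoxy group on C5 and the hydrogen on C6. The right side holds one molecule, `CO[c:5]1[c:1](=[O:3])[c:2](C(C)C)[c:9](C)[o:7][cH:6]1`, with a six-membered ring made of C1, C2, C9, O7, C6 and C5. Two bonds are new. O7-C6 ties the acetyl oxygen to the alkyne carbon that bears hydrogen. C1-C5 ties the central ketene carbon to the alkyne carbon that bears the methoxy group. The drawing shows no atom leaving its partner. C9-O7 drops to a single bond, as does C2-C1. C9-C2 rises to a double bond. C6-C5 goes from a triple bond to a double bond.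

Only the level of the energy changes: the geometries are those of B3LYP-D3(BJ)/def2-SVP; all energies are electronic energies in the gas phase; reaction energies are differences between the separate, relaxed molecules of the two sides.

At B3LYP/def2-SVP this step's reaction energy is -59.4 kcal/mol; at B3LYP-D3(BJ)/def2-SVP it is -66.0 kcal/mol; the shift is -6.6 kcal/mol.

For this class (277 counted steps), the same change of level shifts the reaction energy by -6.0 kcal/mol in the median, by -7.2 kcal/mol to -4.8 kcal/mol in eight of ten; this step is among those counted and lies inside that span.

Given a further step of the class, its reaction energy at B3LYP/def2-SVP less 6.0 kcal/mol stands for the one at B3LYP-D3(BJ)/def2-SVP, with a margin of 1.2 kcal/mol (how far the span above reaches from its median); it is the shift's spread that the margin measures: how near either level comes to the true value is another matter.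

For this step the rule yields -59.4 kcal/mol less 6.0 kcal/mol, that is -65.4 kcal/mol; the calculation at B3LYP-D3(BJ)/def2-SVP has -66.0 kcal/mol; the difference, 0.6 kcal/mol, is inside the margin.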